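We put the reaction on the board: `C[C:6](N)([CH3:4])[C:7](C)(C)[N:5](O)O>>C[C:6](N)=[C:7](C)C.O[N:5](O)[CH3:4]`. The forecaster thought that this should be a concerted four-centre fragmentation, with the methyl group C4 migrating from C6 to N5. Let us read the drawing before we follow that thought. C6 carries an amino group, a plain methyl group, the methyl group C4 and C7. C7 carries two methyl groups and N5, and N5 bears two hydroxyl groups. C4-N5 forms, C6-C4 breaks, C7-N5 breaks, and C7-C6 rises to a double bond. The amino group stays on C6, and the two hydroxyl groups stay on N5. The four atoms C4, C6, C7 and N5 make up the ring of the transition state.

Now we follow the forecaster's reasoning through to its estimates. It reasoned that an alkyl shift of this kind should be intrinsically unfavourable, because the methyl group would have to bridge two centres with a single orbital. The forecaster expected that group to be only weakly bonded to both of its partners in the transition state. It argued that the amino group on C6 should help as the methyl group departs, and that the incipient conjugation should lower the cost of the new double bond. The forecaster thought that the two hydroxyl groups would make N5 a reasonable leaving group from C7. It concluded that the four-membered geometry and the poorly bonded methyl group would still decide the height of the barrier. For the geometry, the forecaster expected C6-C4 and C7-N5 to be stretched to a similar extent. It pictured the methyl group roughly midway between C6 and N5, and that this balance would place the transition state centrally along the path.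

Now we turn to the calculation, and a convention comes before any energy goes on the board: unless something else is named, an energy here is an electronic energy at ωB97M-V/def2-TZVP on geometries from B3LYP-D3(BJ)/def2-SVP in the gas phase, and a barrier is counted from the minimum at the reactant end of the path. We start with the overall balance, where the calculation has a reaction energy in electronic energy between the minima at the two ends of the path at ωB97M-V/def2-TZVP//B3LYP-D3(BJ)/def2-SVP in the gas phase that comes to 10.1 kcal/mol. How high is the saddle point between the two ends? On the geometries optimised at B3LYP-D3(BJ)/def2-SVP, the saddle point's and those of the minima on both sides, the barrier in electronic energy above the minimum at the reactant end of the path in the gas phase comes to 90.0 kcal/mol at B3LYP-D3(BJ)/def2-SVP, 98.7 kcal/mol at M06-2X/def2-TZVP and 98.8 kcal/mol at ωB97M-V/def2-TZVP. The blind forecast of 58.0 kcal/mol for the barrier in electronic energy above the minimum at the reactant end of the path at ωB97M-V/def2-TZVP//B3LYP-D3(BJ)/def2-SVP in the gas phase lies 40.8 kcal/mol under the calculated value.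

Next comes the geometry of the ring. The bond that the methyl group leaves shows C6-C4 measuring 1.54 Å at the reactant end of the path and then C6-C4 measuring 2.44 Å at the transition state. For this bond, the forecast of 2.05 Å for C6-C4 is 0.39 Å shorter than the calculated value. The other breaking bond shows C7-N5 measuring 1.51 Å at the reactant end of the path and then C7-N5 measuring 1.59 Å at the transition state. The forecast of 1.95 Å for C7-N5 is 0.36 Å longer than the calculated value. The remaining bond of the ring comes with C4-N5 measuring 1.94 Å and then C4-N5 measuring 1.45 Å at the product end of the path.

Lengths alone leave us wanting a scale for bonding, and here it is: the bond orders are of Wiberg's kind, in the IAO basis and the charges are IAO charges, at B3LYP-D3(BJ)/def2-SVP. The three bonds that form or break have a C4-N5 bond order of 0.50 at the transition state, a C6-C4 bond order of 0.36 and a C7-N5 bond order of 0.78. The bond order of C6-C4 at the transition state, 0.36, is smaller than that of C7-N5, 0.78. The link between the two backbone carbons stands at a C7-C6 bond order of 1.08 at the transition state.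

What about the atoms themselves? The carbon that gives up the methyl group has 0.14 e on C6 at the reactant end of the path and then -0.11 e on C6 at the transition state. The nitrogen has 0.07 e on N5 at the reactant end of the path and then 0.24 e on N5 at the transition state.

Now we ask how far each bond has come. C4-N5 has made 49% of its change in bond order. C6-C4 has made 64% of its change in bond order, and C7-N5 has made 17% of its change in bond order. As for the sequence, along the path C6-C4 changes before C7-N5, and along the path the bonds change in one stage. The three forming and breaking bonds have made 43% of their change in bond order on average at the transition state. The blind forecast that the transition state would be central holds: this is a central transition state.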